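`Br[C:2]#[N+:8][O-:9].FC(F)(F)[N:1]=[CH2:5]`

Bromine on C2 and a trifluoromethyl group on N1 are the groups that sit at the reacting atoms in the reaction as drawn, `Br[C:2]#[N+:8][O-:9].FC(F)(F)[N:1]=[CH2:5]>>FC(F)(F)[N:1]1[C:2](Br)=[N:8][O:9][CH2:5]1`. As drawn, from left to right, this step is a 1,3-dipolar cycloaddition of a nitrile oxide to an imine.

The nitrile oxide, `Br[C:2]#[N+:8][O-:9]`, is a chain of four heavy atoms: bromine, C2, N8 and O9. C2 carries the bromine and a triple bond to N8, N8 bears a formal positive charge, and O9, its other neighbour, bears a formal negative charge. The imine, `FC(F)(F)[N:1]=[CH2:5]`, is drawn neutral, with a double bond between N1 and C5. C5 is a methylene end with two hydrogens and no further group, while N1 carries the trifluoromethyl group through that group's carbon and has no hydrogen.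

Two bonds form, and each joins an end of the nitrile oxide to an end of the imine. C2-N1 forms between the carbon of the nitrile oxide and the nitrogen of the imine, and O9-C5 forms between the oxygen of the nitrile oxide and the methylene carbon of the imine. C2-N8 drops to a double bond, and N1-C5 drops to a single bond. N8 and O9 are joined by a single bond on both sides of the arrow as drawn. No bond to bromine, fluorine or hydrogen stands among those that change. At the saddle point the reacting atoms form a ring of five atoms.

The product, `FC(F)(F)[N:1]1[C:2](Br)=[N:8][O:9][CH2:5]1`, is a neutral ring of five atoms, closed by the two new bonds and running N1, C2, N8, O9, C5, with the bromine on its carbon next to N8 and the trifluoromethyl group on its nitrogen N1.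

The geometries come from B3LYP-D3(BJ)/def2-SVP; the barriers, electronic energies in the gas phase, count from the separated molecules. This step's barrier reads 11.6 kcal/mol at M06-2X/def2-TZVP and 8.5 kcal/mol at ωB97M-V/def2-TZVP, a move by -3.1 kcal/mol. Of its class 57 steps are computed alike: for them that move has a median of -2.5 kcal/mol, and eight of ten lie between -3.3 kcal/mol and -1.6 kcal/mol: this step lies inside that span. For a next step of this class computed alike: add the class's median to the barrier at M06-2X/def2-TZVP and allow for 0.9 kcal/mol: in eight of ten or more of these steps the sum lay that near the barrier at ωB97M-V/def2-TZVP. For this step the sum is 9.1 kcal/mol and the barrier at ωB97M-V/def2-TZVP 8.5 kcal/mol: 0.6 kcal/mol apart, within the allowance; without the median added the miss is 3.1 kcal/mol; this step is itself among the 57 steps counted.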